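`CC(=O)[N-:8]/[N+:1](C)=[N:4]/C.CC[C:3]#[C:6]C`

Two new bonds have to be made, N4-C6 and N8-C3, and in the same step N4-N1 drops to a single bond and C6-C3 drops to a double bond. With labels on the reacting atoms, the reaction is written `CC(=O)[N-:8]/[N+:1](C)=[N:4]/C.CC[C:3]#[C:6]C>>CC[C:3]1=[C:6](C)[N:4](C)[N:1](C)[N:8]1C(C)=O`.

The nitrogen compound `C/[N:4]=[N+:1](\C)[N-:8]C(C)=O` is an open chain of three nitrogen atoms, running N8, N1, N4. The middle atom, N1, carries a methyl group and the formal positive charge. N8, at one end of the chain, carries the formal negative charge and an acetyl group, whose carbonyl carbon is bonded directly to N8. N4, at the other end, carries a methyl group and is joined to N1 by the drawn double bond.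

The second reactant, `C[C:6]#[C:3]CC`, is a hydrocarbon of five carbon atoms whose triple bond lies between C3 and C6. C3 bears an ethyl group and C6 bears a methyl group. Neither of these two carbon atoms carries a hydrogen atom.

The product, `CC[C:3]1=[C:6](C)[N:4](C)[N:1](C)[N:8]1C(C)=O`, is a five-membered ring that runs C3, C6, N4, N1, N8 and back to C3, with three adjacent nitrogen atoms and two adjacent carbon atoms. Every group remains on the atom that carried it in the reactants: the ethyl group on C3, a methyl group on each of C6, N4 and N1, and the acetyl group on N8. In the ring, the acetyl-bearing N8 is therefore bonded to the ethyl-bearing C3, and the methyl-bearing N4 is bonded to the methyl-bearing C6. N1 and its methyl group lie between N4 and N8. The carbonyl group of the acetyl substituent stands outside the ring, drawn the same as in the reactant. All ring atoms of the product are drawn neutral.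

For this reaction's class there is a card, counted over 36 reactions that we computed ourselves; as drawn, each is a 1,3-dipolar cycloaddition of an azimine to an alkyne, and each has a path that joins its two ends; all of them pair an azimine with an internal alkyne or ethyne; of this reaction the same holds, and the card was counted without it. A barrier counts from the separated molecules; all energies are electronic, at ωB97M-V/def2-TZVP//B3LYP-D3(BJ)/def2-SVP in the gas phase. Eight of ten barriers of the card lie between 8.0 kcal/mol and 21.5 kcal/mol; the median, 13.7 kcal/mol, is the estimate for this reaction. The card's test on itself: each member is left out in turn and given the median of the others; the mean absolute error is 3.5 kcal/mol, and 53% of the estimates lie within two kcal/mol. Computed for this reaction itself, the barrier is 12.9 kcal/mol. Against the card's middle eight tenths this barrier lies inside the span. At 0.8 kcal/mol too high, the estimate's miss is smaller than the card's mean error of 3.5 kcal/mol. At the saddle point, N4-C6 measures 2.08 Å to 2.20 Å in eight of ten of the card's reactions; the estimate, their median, is 2.16 Å, the calculated length 2.19 Å, 0.03 Å apart; N8-C3 measures 2.12 Å to 2.22 Å in eight of ten of the card's reactions; the estimate, their median, is 2.19 Å, the calculated length 2.21 Å, 0.02 Å apart. To within 0.03 Å the two forming bonds are equally long in the card's estimate and in the calculation alike. Judged by how far the bond changes have come, the transition state is early.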